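The starting molecule is `N#Cc1c[cH:6][cH:9][cH:3][c:4]1[O:1][CH2:5][CH:8]=[CH2:2]`, an allyl aryl ether. O1 sits on ring carbon C4 and carries the methylene C5, which is joined to C8, and C8 is double-bonded to the terminal methylene C2. One ring neighbour of C4 bears the cyano group. The other neighbour is C3, which bears a hydrogen and continues round the ring to C9 and C6.

The product is `N#CC1=C[CH:6]=[CH:9][C@@H:3]([CH2:2][CH:8]=[CH2:5])[C:4]1=[O:1]`. Reading one drawing against the other, C3-C2 forms and O1-C5 breaks. C4-O1 rises to a double bond, so a ketone stands where the ether oxygen was. C5-C8 rises to a double bond, while C8-C2 drops to a single bond, so the allyl group is now attached through its other end. C3 has become a saturated carbon that holds both its hydrogen and the allyl chain, and the remaining double bonds of the six-membered ring are drawn as a diene next to the carbonyl group.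

Six of the labelled atoms, O1, C5, C8, C2, C3 and C4, make up the ring in which the change takes place, and its shape at the saddle point is a boat. The C9 and C6 atoms lie outside that ring.

Three things are open. Do the breaking of the ether bond and the making of the carbon-carbon bond go side by side, or one after the other? Where do the atoms stand at chosen points between the two ends? How high is the top of the climb?

Two conventions are needed for what comes next: charges are IAO charges and bond orders are Wiberg bond orders in the IAO basis, and barriers are counted from the minimum at the reactant end of the path; unless something else is named they are given in electronic energy, in the gas phase, at B3LYP-D3(BJ)/def2-SVP.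

On the question of sequence, along the path O1-C5 changes before C3-C2.

What do the two bonds look like on the reactant side of the summit? The things to look at are the gap between C3 and C2 and the stretch of the ether bond. There, 24% into the stretch of the path in which the bonds change, the electronic energy at B3LYP-D3(BJ)/def2-SVP in the gas phase stands at 28.0 kcal/mol above the minimum at the reactant end of the path; C3-C2 is 2.59 Å long (bond order 0.08), O1-C5 is 1.84 Å long (0.61).

The next place to look lies on the product side of the summit, with the same two distances and their bond orders in view. There, 77% into that stretch the energy stands at 33.4 kcal/mol; C3-C2 is 2.00 Å long (bond order 0.61), O1-C5 is 2.44 Å long (0.08).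

How high is the summit between these two points? On the path itself the calculation finds a 36.5 kcal/mol barrier in electronic energy above the minimum at the reactant end of the path at B3LYP-D3(BJ)/def2-SVP in the gas phase. A single-point energy on the same geometries yields a 43.8 kcal/mol barrier in electronic energy above the minimum at the reactant end of the path at ωB97M-V/def2-TZVP//B3LYP-D3(BJ)/def2-SVP in the gas phase.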